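Two bonds are drawn as changing in `C[C:7]([CH3:9])=[C:10](C)[CH-:5][N+:2]#[C:8]c1ccccc1F>>C[C:7](=[CH2:9])/[C:10](C)=[CH:5]\[N:2]=[CH:8]\c1ccccc1F`: H9-C9 breaks and H9-C8 forms. The step drawn here, read from left to right, is a [1,6] shift of hydrogen from a methyl group, cis to the dipole on the far carbon of the vinyl group, to the nitrile carbon of a C-vinyl nitrile ylide, giving a 2-azatriene. The drawing asks for other changes too: C9-C7 rises to a double bond, C7-C10 drops to a single bond, C10-C5 rises to a double bond, and N2-C8 drops from a triple to a double bond. The reactant carries a negative formal charge on C5 and a positive one on N2, and the product carries neither. The fluorinated ring stays on C8 at both ends, and in the product C8 also bears the former H9.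

What has to be known here? Counting along the chain C9, C7, C10, C5, N2, C8 gives six atoms, and H9 must pass from one end of that chain to the other. How high does the saddle point of that passage lie? How far below the reactant does the product lie? And how far do these two numbers differ from level to level?

The saddle point and the minima on both sides were optimised at B3LYP-D3(BJ)/def2-SVP in gas phase, and every other level here is a single point on those structures. Unless the sentence names something else, read every energy as electronic energy at B3LYP-D3(BJ)/def2-SVP in the gas phase and every barrier as measured from the reactant at its lowest located minimum.

Start with the level of the optimisation. The calculation finds a barrier of 12.0 kcal/mol at B3LYP-D3(BJ)/def2-SVP in the gas phase, in electronic energy, above the reactant at its lowest located minimum. For the product end it gives a -25.2 kcal/mol reaction energy at B3LYP-D3(BJ)/def2-SVP in the gas phase, in electronic energy, between the reactant and the product, each at its lowest located minimum.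

A sceptic asks next whether those numbers belong to one level alone. Take PBE0-D3(BJ)/def2-TZVP. This level yields a barrier of 11.4 kcal/mol at PBE0-D3(BJ)/def2-TZVP//B3LYP-D3(BJ)/def2-SVP in the gas phase, in electronic energy, above the reactant at its lowest located minimum. The product end comes out with a -26.1 kcal/mol reaction energy at PBE0-D3(BJ)/def2-TZVP//B3LYP-D3(BJ)/def2-SVP in the gas phase, in electronic energy, between the reactant and the product, each at its lowest located minimum. Set beside the level of the optimisation, from B3LYP-D3(BJ)/def2-SVP to PBE0-D3(BJ)/def2-TZVP//B3LYP-D3(BJ)/def2-SVP the barrier, counted from the reactant at its lowest located minimum, moves by 0.6 kcal/mol: the two values count as about the same; both barriers are in electronic energy in the gas phase.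

The same basis set stands in the name of M06-2X/def2-TZVP, so what does that level say? Its answer is a barrier of 15.8 kcal/mol at M06-2X/def2-TZVP//B3LYP-D3(BJ)/def2-SVP in the gas phase, in electronic energy, above the reactant at its lowest located minimum. The product end stands at a -28.0 kcal/mol reaction energy at M06-2X/def2-TZVP//B3LYP-D3(BJ)/def2-SVP in the gas phase, in electronic energy, between the reactant and the product, each at its lowest located minimum. As for the shift, from B3LYP-D3(BJ)/def2-SVP to M06-2X/def2-TZVP//B3LYP-D3(BJ)/def2-SVP the barrier, counted from the reactant at its lowest located minimum, rises by 3.8 kcal/mol; both barriers are in electronic energy in the gas phase.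

One name remains, ωB97X-D/6-311+G(d,p), with another basis set in it. Here the calculation arrives at a barrier of 13.1 kcal/mol at ωB97X-D/6-311+G(d,p)//B3LYP-D3(BJ)/def2-SVP in the gas phase, in electronic energy, above the reactant at its lowest located minimum. The product end comes to a -27.6 kcal/mol reaction energy at ωB97X-D/6-311+G(d,p)//B3LYP-D3(BJ)/def2-SVP in the gas phase, in electronic energy, between the reactant and the product, each at its lowest located minimum. Last comes the shift: from B3LYP-D3(BJ)/def2-SVP to ωB97X-D/6-311+G(d,p)//B3LYP-D3(BJ)/def2-SVP the barrier, counted from the reactant at its lowest located minimum, rises by 1.1 kcal/mol; both barriers are in electronic energy in the gas phase.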